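On the alkene `C/[CH:8]=[CH:1]\N`, C1 carries an amino group and one hydrogen, and C8 carries a methyl group and one hydrogen; as drawn, the methyl and amino groups stand on the same side of the double bond. The partner is formamide, `N[CH:2]=O`, whose C2 carries an amino group, a doubly bonded oxygen and the hydrogen H2. The two molecules end up as one, `C[CH:8]([C:2](N)=O)[CH2:1]N`. Sorted by what happens to the bonds, this step stands with steps that start from two molecules, from a public data set, recomputed alike, in which likewise a carbon-carbon bond forms, a carbon-hydrogen bond forms, a carbon-hydrogen bond breaks and a carbon-carbon double bond becomes a single bond. In the steps of one class the same bonds change and the same ones share an atom; the members have at most 10 non-hydrogen atoms.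

Two bonds form and one breaks. C2-H2 breaks, and H2 passes to C1 in the new bond C1-H2. C8-C2 forms, joining the alkene carbon that bears the methyl group to the formamide carbon. C1-C8 drops to a single bond. At the saddle point the reacting atoms form a ring of four atoms, running C1, C8, C2, H2 and back to C1. In the product, C8 bears the methyl group, C1, C2 and one hydrogen; it now has four different groups, and the drawing gives it no configuration. C1 bears the amino group and two hydrogens, and C2 is now the carbon of a primary amide.

Counted from the separated molecules: electronic energies, gas phase, geometries from B3LYP-D3(BJ)/def2-SVP throughout. At B3LYP-D3(BJ)/def2-SVP this step's barrier is 61.0 kcal/mol, at ωB97M-V/def2-TZVP 61.9 kcal/mol: a move by +0.9 kcal/mol. Eight of ten of the 86 steps of its class computed alike show a move between +1.1 kcal/mol and +5.8 kcal/mol, with a median of +3.6 kcal/mol: this step lies under the lower end of that span. With the median of the class added, the barrier at B3LYP-D3(BJ)/def2-SVP met the one at ωB97M-V/def2-TZVP within 2.5 kcal/mol in eight of ten or more of the counted steps; the same sum and allowance serve for a next step computed alike. Taken as it is, this step's barrier at B3LYP-D3(BJ)/def2-SVP misses the one at ωB97M-V/def2-TZVP by 0.9 kcal/mol; with the median added the sum reads 64.6 kcal/mol and misses by 2.7 kcal/mol: outside the allowance; for this one step adding the median widens the miss. This step is itself among the 86 steps counted.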